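On the reactant side of `C[C:7]1=[C:9](C(F)F)[CH2:3]C[CH2:4]1>>C[C:7]1=[CH:4]C[CH:3]=[C:9]1C(F)F.[H][H]`, C7 carries a methyl group and C9 a difluoromethyl group, and these two carbons share the ring double bond. The carbons that give up hydrogen are the ring methylene carbons next to them: C4, bearing H4, is bonded to C7, and C3, bearing H3, is bonded to C9. An unlabelled methylene lies between C3 and C4 and stays as it is drawn.

As drawn, from left to right, this step is a loss of dihydrogen from a five-membered ring (a 1,4-elimination across the ring).

The bond H3-H4 forms, while H3-C3 and C4-H4 break. In the drawn product, C3-C9 and C7-C4 are double bonds and C9-C7 has dropped to a single bond. How high does the saddle point of this change lie, and how far does that figure move with the kind of energy, with the level of theory and with the surrounding medium?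

Unless the sentence names something else, read every energy as electronic energy at ωB97M-V/def2-TZVP on geometries from B3LYP-D3(BJ)/def2-SVP in the gas phase and every barrier as measured from the reactant at its lowest located minimum. The calculation places the saddle point at a 66.3 kcal/mol barrier above the reactant at its lowest located minimum, in electronic energy at ωB97M-V/def2-TZVP//B3LYP-D3(BJ)/def2-SVP in the gas phase.

The first correction to that figure leaves a 61.1 kcal/mol barrier above the reactant at its lowest located minimum, in electronic energy with zero-point energy at ωB97M-V/def2-TZVP//B3LYP-D3(BJ)/def2-SVP in the gas phase. The next rung is a 60.8 kcal/mol barrier above the reactant at its lowest located minimum, in enthalpy at ωB97M-V/def2-TZVP//B3LYP-D3(BJ)/def2-SVP in the gas phase. The free energies start from a 61.1 kcal/mol barrier above the reactant at its lowest located minimum, in free energy (harmonic, 1 atm) at ωB97M-V/def2-TZVP//B3LYP-D3(BJ)/def2-SVP in the gas phase. The treatment of low modes turns this into a 61.3 kcal/mol barrier above the reactant at its lowest located minimum, in free energy (low modes after Grimme, 1 atm) at ωB97M-V/def2-TZVP//B3LYP-D3(BJ)/def2-SVP in the gas phase.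

The standard state of a free energy names the reference to which each species is referred, and for a dissolved species that reference is a concentration. Referred to a concentration, the first of these two free energies becomes a 61.1 kcal/mol barrier above the reactant at its lowest located minimum, in free energy (harmonic, 1 M) at ωB97M-V/def2-TZVP//B3LYP-D3(BJ)/def2-SVP in the gas phase. The second becomes a 61.3 kcal/mol barrier above the reactant at its lowest located minimum, in free energy (low modes after Grimme, 1 M) at ωB97M-V/def2-TZVP//B3LYP-D3(BJ)/def2-SVP in the gas phase. At the level of the geometries the same comparison can be made, and at B3LYP-D3(BJ)/def2-SVP in the gas phase, free energy (low modes after Grimme, 1 M) in place of electronic energy lowers the barrier, counted from the reactant at its lowest located minimum, by 5.0 kcal/mol.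

Next the electronic method changes while the structures stay fixed, and the barrier in electronic energy above the reactant at its lowest located minimum in the gas phase, always with the saddle point and the minima on both sides as optimised at B3LYP-D3(BJ)/def2-SVP, comes to 62.3 kcal/mol at B3LYP-D3(BJ)/def2-SVP, 67.3 kcal/mol at M06-2X/def2-TZVP, 63.0 kcal/mol at PBE0-D3(BJ)/def2-TZVP and 66.3 kcal/mol at ωB97M-V/def2-TZVP. Starting from the level of the geometries, from B3LYP-D3(BJ)/def2-SVP to M06-2X/def2-TZVP//B3LYP-D3(BJ)/def2-SVP the barrier, counted from the reactant at its lowest located minimum, rises by 5.0 kcal/mol; both barriers are in electronic energy in the gas phase. Along the other line of comparison, from B3LYP-D3(BJ)/def2-SVP to PBE0-D3(BJ)/def2-TZVP//B3LYP-D3(BJ)/def2-SVP the barrier, counted from the reactant at its lowest located minimum, moves by 0.7 kcal/mol: the two values count as about the same; both barriers are in electronic energy in the gas phase.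

The medium enters last. Turning to acetonitrile, at B3LYP-D3(BJ)/def2-SVP, in electronic energy, a conductor-like polarizable continuum model of acetonitrile in place of the gas phase moves the barrier, counted from the reactant at its lowest located minimum, by 0.1 kcal/mol: the two values count as about the same. The second model of that solvent is treated alike, and at B3LYP-D3(BJ)/def2-SVP, in electronic energy, the SMD (solvation model based on density) continuum model of acetonitrile in place of the gas phase moves the barrier, counted from the reactant at its lowest located minimum, by 0.1 kcal/mol: the two values count as about the same. Toluene receives both models as well, and at B3LYP-D3(BJ)/def2-SVP, in electronic energy, a conductor-like polarizable continuum model of toluene in place of the gas phase moves the barrier, counted from the reactant at its lowest located minimum, by 0.1 kcal/mol: the two values count as about the same. Finally, at B3LYP-D3(BJ)/def2-SVP, in electronic energy, the SMD (solvation model based on density) continuum model of toluene in place of the gas phase moves the barrier, counted from the reactant at its lowest located minimum, by 0.2 kcal/mol: the two values count as about the same.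

The step carries a reaction energy that comes to 31.6 kcal/mol between the minima at the two ends of the path, in electronic energy at B3LYP-D3(BJ)/def2-SVP in the gas phase. The path closes on a reaction energy that comes to 33.0 kcal/mol between the minima at the two ends of the path, in electronic energy at ωB97M-V/def2-TZVP//B3LYP-D3(BJ)/def2-SVP in the gas phase.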